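Which bonds have to be made, and which broken, in `FC(F)(F)[C:5]#[N+:3][O-:1].CCS(=O)(=O)[C:2]#[N:6]>>CCS(=O)(=O)[c:2]1[o:1][n:3][c:5](C(F)(F)F)[n:6]1`? The step drawn here, read from left to right, is a 1,3-dipolar cycloaddition of a nitrile oxide to a nitrile. Two bonds form, C5-N6 and O1-C2, and you can read both off the labels: each joins an atom of one reactant to an atom of the other. What breaks outright? Nothing does: every atom keeps the neighbours it has on the left, and O1, C2, C5 and N6 each gain a new one on the right. Now take the molecules one at a time. The nitrile oxide is `[O-:1][N+:3]#[C:5]C(F)(F)F`, and its reacting end is the row C5, N3, O1. C5 is triple-bonded to N3, and N3 is singly bonded to O1. N3 carries the formal plus charge, O1 the formal minus charge. What sits on C5? A trifluoromethyl group. The nitrile is `CCS(=O)(=O)[C:2]#[N:6]`. Its C2 is triple-bonded to N6 and also bears the sulfur of an ethylsulfonyl group, a sulfur with two oxo oxygens and an ethyl chain. N6 is the open end of the molecule and carries no substituent. What becomes of the two triple bonds? C5-N3 and N6-C2 each lose bond order and end as bonds of a ring. At the saddle point the reacting atoms O1, C2, N6, C5 and N3 form a ring of five atoms. The product, `CCS(=O)(=O)[c:2]1[n:6][c:5](C(F)(F)F)[n:3][o:1]1`, is new in its five-membered ring with one oxygen and two nitrogens, and it has no formal charges. C2 now bears O1, N6 and the sulfonyl sulfur, and C5 bears N3, N6 and the trifluoromethyl group. Gas phase, electronic energies, barriers from the separated molecules; the geometries come from B3LYP-D3(BJ)/def2-SVP. This step's barrier reads 7.2 kcal/mol at B3LYP-D3(BJ)/def2-SVP and 11.5 kcal/mol at ωB97M-V/def2-TZVP, a move by +4.3 kcal/mol. Of its class 32 steps are computed alike: for them that move has a median of +3.8 kcal/mol, and eight of ten lie between +3.2 kcal/mol and +4.5 kcal/mol: this step lies inside that span. Add the class's median to a barrier at B3LYP-D3(BJ)/def2-SVP: in eight of ten or more of these steps the sum lay within 0.7 kcal/mol of the barrier at ωB97M-V/def2-TZVP; on a next step of the class allow for as much. For this step the sum is 11.0 kcal/mol and the barrier at ωB97M-V/def2-TZVP 11.5 kcal/mol: 0.5 kcal/mol apart, within the allowance; taken as it is, the barrier at B3LYP-D3(BJ)/def2-SVP misses that at ωB97M-V/def2-TZVP by 4.3 kcal/mol; this step is one of the 32 steps counted.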